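`C[C:5](=[S:3])[O:9][c:6]1ccccc1-c1cccc(C#N)c1`

At the saddle point of this step, where does C6 stand between O9 and S3?

The structures as drawn are these: `C[C:5](=[S:3])[O:9][c:6]1ccccc1-c1cccc(C#N)c1>>C[C:5]([S:3][c:6]1ccccc1-c1cccc(C#N)c1)=[O:9]`. The step drawn here, read from left to right, is a 1,3 shift of an aryl group from oxygen to sulfur in O-aryl thiono compounds.

In the reactant, C6 is a ring carbon bonded to O9, and O9 is bonded to C5, which carries a methyl group and a double bond to S3. The ring carbon next to C6 bears a second benzene ring, and that ring carries a cyano group. Reading across to the product, C6-S3 forms and C6-O9 breaks, while O9-C5 rises to a double bond and C5-S3 drops to a single bond. In both structures, O9 and S3 are bonded to C5.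

Does the path pass through an intermediate? How long are the two bonds at C6 at the transition state, and which has come further? The path runs in one stage. The optimised transition state has lengths of 2.30 Å for C6-S3 and 1.88 Å for C6-O9 at the transition state. At the ends of the path stand C6-O9 measuring 1.39 Å at the reactant end of the path and C6-S3 measuring 1.79 Å at the product end of the path.

The charges are IAO charges and the bond orders are of Wiberg's kind, in the IAO basis, at B3LYP-D3(BJ)/def2-SVP. The two bonds at C6 carry a C6-S3 bond order of 0.54 at the transition state and a C6-O9 bond order of 0.43. C6-S3 has made 53% of its change in bond order, and C6-O9 has made 55% of its change in bond order. C6-O9 and C6-S3 are about equally far along at the transition state, and the transition state is central. At C5, the same structure has an O9-C5 bond order of 1.46 at the transition state and a C5-S3 bond order of 1.40.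

What happens to the charges on the two atoms that exchange C6? Sulfur starts with a charge of -0.14 e on S3 at the reactant end of the path and reaches a charge of -0.02 e on S3 at the transition state. Oxygen starts with a charge of -0.28 e on O9 at the reactant end of the path and reaches a charge of -0.36 e on O9 at the transition state.

How high is this saddle point, and where does the step end? What follows is free energy (low modes after Grimme, 1 atm) at ωB97M-V/def2-TZVP on geometries from B3LYP-D3(BJ)/def2-SVP in the gas phase, with each barrier counted from the reactant at its lowest located minimum, wherever nothing else is named. The calculation gives the step a 42.4 kcal/mol barrier in free energy (low modes after Grimme, 1 atm) above the reactant at its lowest located minimum at ωB97M-V/def2-TZVP//B3LYP-D3(BJ)/def2-SVP in the gas phase. The computed step ends with a reaction energy of -12.1 kcal/mol in free energy (low modes after Grimme, 1 atm) between the reactant and the product, each at its lowest located minimum at ωB97M-V/def2-TZVP//B3LYP-D3(BJ)/def2-SVP in the gas phase.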